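I look at `FC(F)(F)[C:5]#[N+:1][S-:9].CC[C:6]#[C:4]C(=O)OC>>CC[c:6]1[c:5](C(F)(F)F)[n:1][s:9][c:4]1C(=O)OC` and name the bonds. C5-C6 forms and S9-C4 forms. C5-N1 is a triple bond on the left and sits in a ring on the right. C6-C4 is also a triple bond on the left, and it sits in that same ring on the right. No bond breaks outright. N1 and S9 stay joined. I walk round the product ring: C6, C5, N1, S9, C4, and back to C6. That makes five atoms, so the ring is five-membered. Now the substituents. C5 carries the trifluoromethyl group, C6 the ethyl group and C4 the ester group.

The step drawn here, read from left to right, is a 1,3-dipolar cycloaddition of a nitrile sulfide to an alkyne.

Next I fix the frame before I touch any number. The saddle point and the minima on both sides were optimised at B3LYP-D3(BJ)/def2-SVP. Every other level here is a single point on those geometries. That leaves me with open questions. How high is the barrier at the level of the geometries? What is the energy of the whole step? What does each other level give for this same saddle point, and how far is its barrier from the first one?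

Barriers are counted from the separated molecules; unless something else is named they are given in electronic energy, in the gas phase, at B3LYP-D3(BJ)/def2-SVP.

I start with the level of the geometries and write down each answer as I reach it. For the saddle point, the calculation finds a barrier of 2.7 kcal/mol in electronic energy above the separated molecules at B3LYP-D3(BJ)/def2-SVP in the gas phase. Across the whole step I note a reaction energy in electronic energy between the separate, relaxed molecules of the two sides at B3LYP-D3(BJ)/def2-SVP in the gas phase that comes to -94.4 kcal/mol.

Now I keep the geometries and change the level. I take the level with the same density functional and another basis set. Its single point yields a barrier of 2.7 kcal/mol in electronic energy above the separated molecules at B3LYP-D3(BJ)/6-31G(d)//B3LYP-D3(BJ)/def2-SVP in the gas phase. For the whole step I record a reaction energy in electronic energy between the separate, relaxed molecules of the two sides at B3LYP-D3(BJ)/6-31G(d)//B3LYP-D3(BJ)/def2-SVP in the gas phase that comes to -95.4 kcal/mol. I settle the shift before going on: set against B3LYP-D3(BJ)/def2-SVP, B3LYP-D3(BJ)/6-31G(d)//B3LYP-D3(BJ)/def2-SVP moves the barrier, counted from the separated molecules, by 0.0 kcal/mol, which counts as about the same, both in electronic energy in the gas phase.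

Then come the two levels with the other density functional, one basis set after the other. The saddle point has a barrier of 8.6 kcal/mol in electronic energy above the separated molecules at ωB97X-D/6-311+G(d,p)//B3LYP-D3(BJ)/def2-SVP in the gas phase. The whole step has a reaction energy in electronic energy between the separate, relaxed molecules of the two sides at ωB97X-D/6-311+G(d,p)//B3LYP-D3(BJ)/def2-SVP in the gas phase that comes to -96.5 kcal/mol. I write the shift beside them: set against B3LYP-D3(BJ)/def2-SVP, ωB97X-D/6-311+G(d,p)//B3LYP-D3(BJ)/def2-SVP raises the barrier, counted from the separated molecules, by 5.9 kcal/mol, both in electronic energy in the gas phase.

One level remains. Its single point on the saddle point yields a barrier of 9.9 kcal/mol in electronic energy above the separated molecules at ωB97X-D/def2-TZVP//B3LYP-D3(BJ)/def2-SVP in the gas phase. For the whole step I record a reaction energy in electronic energy between the separate, relaxed molecules of the two sides at ωB97X-D/def2-TZVP//B3LYP-D3(BJ)/def2-SVP in the gas phase that comes to -97.1 kcal/mol. The last shift closes my list: set against B3LYP-D3(BJ)/def2-SVP, ωB97X-D/def2-TZVP//B3LYP-D3(BJ)/def2-SVP raises the barrier, counted from the separated molecules, by 7.2 kcal/mol, both in electronic energy in the gas phase.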